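`CC(=O)O[C:2]1=[CH:4][CH2:8][S:6](=O)(=O)[C@H:1]1C`

The bonds that have to break are C8-S6 and C1-S6, in the reaction as drawn: `CC(=O)O[C:2]1=[CH:4][CH2:8][S:6](=O)(=O)[C@H:1]1C>>CC(=O)O/[C:2]([CH:4]=[CH2:8])=[CH:1]/C.O=[S:6]=O`. The step drawn here, read from left to right, is a cheletropic loss of sulfur dioxide from a 3-sulfolene to a diene.

The reactant `CC(=O)O[C:2]1=[CH:4][CH2:8][S:6](=O)(=O)[C@H:1]1C` is a five-membered cyclic sulfone. Its ring runs from the sulfur atom S6 through C1, C2 and C4 to C8, which closes back onto S6. S6 carries two oxo oxygens beside its two ring bonds. C1 carries a methyl group and one hydrogen and is a stereocentre. C2 carries an acetyloxy group, bound through its oxygen, and is joined to C4 by a double bond. C4 carries one hydrogen, and C8 carries two.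

The product side holds two separate molecules. One is the open-chain diene `[CH2:8]=[CH:4]/[C:2](=[CH:1]\C)OC(C)=O`, an acetate ester of an enol; the other is sulfur dioxide, `O=[S:6]=O`, which contains S6 with its two oxygens. No new bond joins atoms that stand apart in the reactant. C8-C4 rises to a double bond, and C2-C1 rises to a double bond, while C4-C2 drops to a single bond. C8 is a terminal methylene carbon in the diene. C1 is an alkene carbon there and no longer a stereocentre, with its methyl group trans to the acetyloxy group across C2-C1.

Electronic energies in the gas phase are used throughout; one set of geometries, optimised at B3LYP-D3(BJ)/def2-SVP, serves both levels; reaction energies are differences between the separate, relaxed molecules of the two sides. This step's reaction energy reads 9.3 kcal/mol at B3LYP-D3(BJ)/def2-SVP and 18.5 kcal/mol at ωB97M-V/def2-TZVP; the shift is +9.2 kcal/mol. In this class, with 493 steps counted, the median shift is +8.8 kcal/mol and eight of ten fall between +7.6 kcal/mol and +10.1 kcal/mol; among those counted, this step lies inside that span. For a further step of this class, the class's rule gives that step's reaction energy at ωB97M-V/def2-TZVP as the one at B3LYP-D3(BJ)/def2-SVP plus 8.8 kcal/mol, usually to within 1.3 kcal/mol, that span's farthest reach from its median; it is the shift's spread that the margin measures: how near either level comes to the true value is another matter. Worked on this step, 9.3 kcal/mol plus 8.8 kcal/mol makes 18.1 kcal/mol; the calculation at ωB97M-V/def2-TZVP has 18.5 kcal/mol; the two values lie 0.4 kcal/mol apart, inside the margin.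

How often such an estimate holds was counted on some computed cases of the class; for further cases it may hold less often.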